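`N(c1[c:6]c(cc(C)n1)C)(C[CH:4]=[CH2:9])C(=O)c1c(Cl)cccc1`

How high is the barrier to joining C6 to C4? Let us put the step on the board: `N(c1[c:6]c(cc(C)n1)C)(C[CH:4]=[CH2:9])C(=O)c1c(Cl)cccc1>>c1cccc(c1Cl)C(N1C[C@H:4]([c:6]2c1nc(C)cc2C)[CH2:9])=O`. The reaction is a five-membered ring closure by an aryl radical onto an allyl group.

We read the left side with care. C6 is a carbon of the pyridine ring, drawn as the radical centre, with no hydrogen on it. One ring neighbour of C6 bears a methyl group; the other bears the amide nitrogen. That nitrogen carries the allyl group and a carbonyl group with a chlorophenyl ring on it. In the allyl group, C4 is the inner alkene carbon and C9 the terminal methylene carbon.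

On the right, we see one new bond, C4-C6, and C9-C4 drops to a single bond. The drawing shows no bond breaking. The unpaired electron is drawn on C9.

We ask two things of the transition state. How far apart are C4 and C6 there, and how much has C9-C4 stretched?

We line up the structures side by side. The reactant has C9-C4 of length 1.32 Å at the reactant end of the path. The transition state shows C4-C6 at 2.32 Å in the transition structure and C9-C4 at 1.34 Å at the saddle point. The product has C4-C6 measuring 1.52 Å at the end of the path and C9-C4 at 1.49 Å at the product end of the path.

Now we turn to the energies, and the scale is gas-phase electronic energy, from the starting minimum. Behind both geometries and energies stands the neural network potential OrbMol v2. For C6 meeting C4, we find a 4.0 kcal/mol barrier. Where does the step finish? The calculation closes it with a reaction energy of -36.8 kcal/mol between the path's two minima. The path was traced from a single initial conformer. The potential stands in for ωB97M-V in def2-TZVPD.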